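What sits around the reacting atoms in `CO[C:10]1=[C:6](C)[C@@:9]2(C)[CH:2]=[CH:5][C@@H:1]1[O:11][C:8]2=O>>CO[c:10]1[cH:1][cH:5][cH:2][c:9](C)[c:6]1C.O=[C:8]=[O:11]`? On the left, C9 carries a methyl group and holds the carbonyl carbon C8. C1 carries one hydrogen and holds O11, the ester oxygen of the lactone bridge. Next to C1 stands C10 with its methoxy group. C10 is double-bonded to C6, which carries a methyl group and stands next to C9. The other link between C1 and C9 is the double bond C2-C5.

As drawn, from left to right, this step is a retro-Diels-Alder loss of carbon dioxide from the bicyclic adduct of a 2-pyrone and an alkyne.

Which bonds go? As drawn, two bonds break, C9-C8 and C1-O11. The ring carbons C1, C2, C5, C6, C9 and C10 stay behind in `COc1cccc(C)c1C`, and C8 leaves with O11 as `O=C=O`.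

What should the structures promise? One would expect the step to run downhill in electronic energy. The forecaster reasoned that the six ring carbons would end as an aromatic sextet and that carbon dioxide would be a very stable product. The forecaster argued, mistakenly, that the methoxy group on C10 would help carry positive character developing at C1 as C1-O11 stretches; resonance spreads such a charge to C2 and C6, not to C10 or its methoxy group. It reasoned that the ester oxygens should accommodate negative character on the departing fragment. The forecaster concluded that these effects should lower the barrier.

How high is the climb? Unless something else is named, an energy here is an electronic energy at ωB97M-V/def2-TZVP on geometries from B3LYP-D3(BJ)/def2-SVP in the gas phase, and a barrier is counted from the reactant at its lowest located minimum. Over the saddle point, the calculation finds a barrier of 19.6 kcal/mol in electronic energy above the reactant at its lowest located minimum at ωB97M-V/def2-TZVP//B3LYP-D3(BJ)/def2-SVP in the gas phase. The blind forecast of 23.0 kcal/mol for the barrier in electronic energy above the reactant at its lowest located minimum at ωB97M-V/def2-TZVP//B3LYP-D3(BJ)/def2-SVP in the gas phase came out 3.4 kcal/mol too high.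

What happens to that number as the kind of energy changes? The first correction brings a barrier of 18.0 kcal/mol in electronic energy with zero-point energy above the reactant at its lowest located minimum at ωB97M-V/def2-TZVP//B3LYP-D3(BJ)/def2-SVP in the gas phase. Next comes a barrier of 18.1 kcal/mol in enthalpy above the reactant at its lowest located minimum at ωB97M-V/def2-TZVP//B3LYP-D3(BJ)/def2-SVP in the gas phase.

The free energy of activation is the difference in free energy between the saddle point and the reactant, the quantity on which a rate depends. The harmonic treatment yields a barrier of 17.8 kcal/mol in free energy (harmonic, 1 atm) above the reactant at its lowest located minimum at ωB97M-V/def2-TZVP//B3LYP-D3(BJ)/def2-SVP in the gas phase. Treating the low modes separately yields a barrier of 17.9 kcal/mol in free energy (low modes after Grimme, 1 atm) above the reactant at its lowest located minimum at ωB97M-V/def2-TZVP//B3LYP-D3(BJ)/def2-SVP in the gas phase. The other standard state comes with a barrier of 17.8 kcal/mol in free energy (harmonic, 1 M) above the reactant at its lowest located minimum at ωB97M-V/def2-TZVP//B3LYP-D3(BJ)/def2-SVP in the gas phase and a barrier of 17.9 kcal/mol in free energy (low modes after Grimme, 1 M) above the reactant at its lowest located minimum at ωB97M-V/def2-TZVP//B3LYP-D3(BJ)/def2-SVP in the gas phase.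

What do other levels make of the same saddle point? On the geometries optimised at B3LYP-D3(BJ)/def2-SVP, the saddle point's and those of the minima on both sides, the barrier in electronic energy above the reactant at its lowest located minimum in the gas phase comes to 14.6 kcal/mol at B3LYP-D3(BJ)/def2-SVP, 13.1 kcal/mol at B3LYP-D3(BJ)/def2-TZVP, 20.9 kcal/mol at M06-2X/6-31G(d), 18.2 kcal/mol at ωB97X-D/6-311+G(d,p) and 19.6 kcal/mol at ωB97M-V/def2-TZVP. Keeping the functional, going from B3LYP-D3(BJ)/def2-SVP to B3LYP-D3(BJ)/def2-TZVP//B3LYP-D3(BJ)/def2-SVP, in electronic energy in the gas phase, lowers the barrier, counted from the reactant at its lowest located minimum, by 1.5 kcal/mol. With another functional and basis, going from B3LYP-D3(BJ)/def2-SVP to ωB97X-D/6-311+G(d,p)//B3LYP-D3(BJ)/def2-SVP, in electronic energy in the gas phase, raises the barrier, counted from the reactant at its lowest located minimum, by 3.6 kcal/mol. The remaining comparison is this one: going from B3LYP-D3(BJ)/def2-SVP to M06-2X/6-31G(d)//B3LYP-D3(BJ)/def2-SVP, in electronic energy in the gas phase, raises the barrier, counted from the reactant at its lowest located minimum, by 6.3 kcal/mol.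

Where does the step lead? The path ends with a reaction energy in electronic energy between the minima at the two ends of the path at ωB97M-V/def2-TZVP//B3LYP-D3(BJ)/def2-SVP in the gas phase that comes to -49.5 kcal/mol. The same two ends also give a reaction energy in electronic energy between the minima at the two ends of the path at B3LYP-D3(BJ)/def2-SVP in the gas phase that comes to -55.3 kcal/mol. The calculation also holds a reaction energy in electronic energy between the separate, relaxed molecules of the two sides at ωB97M-V/def2-TZVP//B3LYP-D3(BJ)/def2-SVP in the gas phase that comes to -44.7 kcal/mol. The blind forecast of -46.0 kcal/mol for the reaction energy in electronic energy between the separate, relaxed molecules of the two sides at ωB97M-V/def2-TZVP//B3LYP-D3(BJ)/def2-SVP in the gas phase came out 1.3 kcal/mol too low, which counts as a hit.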